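In `CCOC(=O)C/[C:5]([CH2:7]C(=O)OCC)=[O+:4]/[O-:2]>>CCOC(=O)C/[C:5](=[CH:7]\C(=O)OCC)[O:4][OH:2]`, the bond H7-O2 has to form and the bond H7-C7 has to break. As drawn, from left to right, this step is a 1,4-shift of a hydrogen from the syn alkyl group of a carbonyl oxide to its end oxygen. The reactant `CCOC(=O)C[C:5]([CH2:7]C(=O)OCC)=[O+:4][O-:2]` is a neutral molecule with two formal charges on neighbouring atoms. Its central carbon C5 carries a double bond to O4, which bears the formal positive charge, and O4 carries a single bond to the end oxygen O2, which bears the formal negative charge. C5 has two further neighbours, both methylene carbons, and each of these is joined to the carbonyl carbon of an ethyl ester group. The two arms on C5 are alike in their atoms. The arm that reacts is the one through C7, and this carbon holds H7, a second hydrogen, C5 and its ester group. O2 holds no hydrogen in the reactant. The product `CCOC(=O)/[CH:7]=[C:5](\CC(=O)OCC)[O:4][OH:2]` is a hydroperoxide with no formal charges. Its new bond is H7-O2, which gives O2 a hydrogen. C7-C5 rises to a double bond, and C5-O4 drops to a single bond. C7 now bears one hydrogen and its ester group, and C5 bears O4 as the oxygen of the hydroperoxide group. The transition state has the s-cis shape: the non-reacting carbonyl group on C7 has its oxygen on the same side of its bond to C7 as the forming double bond C7-C5. In this class one molecule passes through the saddle point; its barriers here are measured from the reactant at its lowest located minimum, at B3LYP-D3(BJ)/def2-SVP, on that level's own geometries and harmonic frequencies, the gas ideal at 1 atm, 298.15 K. To the electronic barrier are added the changes in zero-point energy and thermal enthalpy and the entropy term, which is minus the temperature times the change in entropy. This step's barrier: 11.8 kcal/mol in electronic energy, 9.7 kcal/mol in free energy; the correction is -2.1 kcal/mol. The class is counted over 52 steps: their median correction is -2.5 kcal/mol, and four in five of them fall between -3.5 kcal/mol and -2.1 kcal/mol; the step told here lies at the upper end of that range. With only the electronic barrier of a further step in hand: take off 2.5 kcal/mol, keep 1.0 kcal/mol as margin; at least four of five counted steps lay inside. On this step the rule predicts 9.3 kcal/mol, the calculation finds 9.7 kcal/mol, 0.4 kcal/mol away, inside the margin.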